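What is meant by the barrier of the step `CC(=O)[C:3]#[N+:7][N-:1]C.C[C:6](C)=[CH2:2]>>CC(=O)[C:3]1=[N:7][N:1](C)[CH2:2][C:6]1(C)C`, and how high is it?

The bonds to be made are C3-C6 and N1-C2. C6-C2 drops to a single bond, and C3-N7 goes from a triple bond to a double bond. The product has a ring of five atoms, C3, N7, N1, C2 and C6, with the acetyl group on C3, a methyl group on N1 and two methyl groups on C6. At the transition state the reacting atoms form a ring of five atoms. As drawn, from left to right, this step is a 1,3-dipolar cycloaddition of a nitrile imine to an alkene.

The saddle point is one structure, while the barrier quoted for it depends on the kind of energy named with it. How high does this saddle point lie above the separated molecules? How far does that height move from one kind of energy to the next?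

An answer needs a convention: the level is ωB97M-V/def2-TZVP//B3LYP-D3(BJ)/def2-SVP in the gas phase, the energies are given in electronic energy and a barrier is counted from the separated molecules, unless something else is named. On that footing the answer opens with a 10.3 kcal/mol barrier at ωB97M-V/def2-TZVP//B3LYP-D3(BJ)/def2-SVP in the gas phase, in electronic energy, above the separated molecules. Every further value belongs to the same saddle point.

Zero-point energy is the next term to bring in. It gives an 11.5 kcal/mol barrier at ωB97M-V/def2-TZVP//B3LYP-D3(BJ)/def2-SVP in the gas phase, in electronic energy with zero-point energy, above the separated molecules. Going from electronic energy to electronic energy with zero-point energy at B3LYP-D3(BJ)/def2-SVP in the gas phase raises the barrier, counted from the separated molecules, by 1.2 kcal/mol.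

Next comes a 10.9 kcal/mol barrier at ωB97M-V/def2-TZVP//B3LYP-D3(BJ)/def2-SVP in the gas phase, in enthalpy, above the separated molecules. Going from electronic energy to enthalpy at B3LYP-D3(BJ)/def2-SVP in the gas phase moves the barrier, counted from the separated molecules, by 0.6 kcal/mol: the two values count as about the same.

Free energy is the next kind, taken at first with every mode treated as harmonic. The saddle point then stands at a 24.2 kcal/mol barrier at ωB97M-V/def2-TZVP//B3LYP-D3(BJ)/def2-SVP in the gas phase, in free energy (harmonic, 1 atm), above the separated molecules. Going from electronic energy to free energy (harmonic, 1 atm) at B3LYP-D3(BJ)/def2-SVP in the gas phase raises the barrier, counted from the separated molecules, by 13.9 kcal/mol.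

The low modes can also be handled after Grimme. That treatment gives a 24.4 kcal/mol barrier at ωB97M-V/def2-TZVP//B3LYP-D3(BJ)/def2-SVP in the gas phase, in free energy (low modes after Grimme, 1 atm), above the separated molecules. Going from electronic energy to free energy (low modes after Grimme, 1 atm) at B3LYP-D3(BJ)/def2-SVP in the gas phase raises the barrier, counted from the separated molecules, by 14.1 kcal/mol.

The standard state of a free energy for dissolved molecules fixes the reference concentration at which every species is counted, in place of a reference pressure of the gas. With that reference, the harmonic treatment gives a 22.3 kcal/mol barrier at ωB97M-V/def2-TZVP//B3LYP-D3(BJ)/def2-SVP in the gas phase, in free energy (harmonic, 1 M), above the separated molecules. Going from electronic energy to free energy (harmonic, 1 M) at B3LYP-D3(BJ)/def2-SVP in the gas phase raises the barrier, counted from the separated molecules, by 12.0 kcal/mol. The treatment after Grimme gives a 22.5 kcal/mol barrier at ωB97M-V/def2-TZVP//B3LYP-D3(BJ)/def2-SVP in the gas phase, in free energy (low modes after Grimme, 1 M), above the separated molecules. Going from electronic energy to free energy (low modes after Grimme, 1 M) at B3LYP-D3(BJ)/def2-SVP in the gas phase raises the barrier, counted from the separated molecules, by 12.2 kcal/mol.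

Where does the step lead once the ring is closed? The step has a reaction energy of -67.3 kcal/mol at ωB97M-V/def2-TZVP//B3LYP-D3(BJ)/def2-SVP in the gas phase, in electronic energy, between the minima at the two ends of the path. The path also has a reaction energy of -60.9 kcal/mol at B3LYP-D3(BJ)/def2-SVP in the gas phase, in electronic energy, between the minima at the two ends of the path.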